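Bonds to make and break in `C/C(CC#N)=[C:7]1\[CH2:1][C:8](=O)[O:3]1>>CC(CC#N)=[C:7]=[CH2:1].O=[C:8]=[O:3]`: C1-C8 and O3-C7 are the two that break, and no bond is drawn as forming between atoms that start apart. The step drawn here, read from left to right, is a loss of carbon dioxide from a 4-alkylidene beta-lactone to an allene. The reactant holds a four-membered ring of C7, C1, C8 and O3. C1 is the ring methylene, with its two hydrogens, sitting between C7 and C8. C8 is the lactone carbonyl carbon: it bears an oxygen outside the ring by a double bond and is bonded to the ring oxygen O3. O3 links C8 to C7. C7 is the alkene carbon of the ring, joined by a double bond to a carbon outside the ring that bears a methyl group and a cyanomethyl group. The product side has two molecules. In the allene, C1-C7 rises to a double bond: C1 is now a terminal methylene, and C7 is the central carbon with two double bonds and no substituent. In carbon dioxide, C8-O3 rises to a double bond, and C8 bears two oxygens. Counted from the reactant at its lowest located minimum: electronic energies, gas phase, geometries from B3LYP-D3(BJ)/def2-SVP throughout. At B3LYP-D3(BJ)/def2-SVP this step's barrier is 47.1 kcal/mol, at B3LYP-D3(BJ)/def2-TZVP 43.5 kcal/mol: a move by -3.6 kcal/mol. That move has a median of -3.6 kcal/mol in its class (60 steps computed alike) and runs from -4.1 kcal/mol to -2.8 kcal/mol in eight of ten: this step lies inside that span. The barrier at B3LYP-D3(BJ)/def2-TZVP of a next step computed alike is estimated by its barrier at B3LYP-D3(BJ)/def2-SVP with the class's median added, give or take 0.8 kcal/mol: it held in eight of ten or more of these steps. With nothing added this step's barriers at B3LYP-D3(BJ)/def2-SVP and at B3LYP-D3(BJ)/def2-TZVP lie 3.6 kcal/mol apart; once the median is added the distance is 0.0 kcal/mol (the sum: 43.5 kcal/mol): within the allowance. This step belongs to the 60 steps counted. This step's barrier is better taken from ωB97M-V/def2-TZVP, which on the same geometries gives 51.0 kcal/mol.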